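A: The forecaster pictured an acyl transfer joined to a ring closure. Here is the starting molecule: `[H]/N=[C:7](\C/[C:6](N)=[N:5]/[H])[CH:2]=O`. The formyl carbon C2 sits on the imine carbon C7, and a methylene group links C7 to the amidine carbon C6, which carries the imine nitrogen N5.

B: And the product?

A: `[H]/N=[C:7]1\C[C:6]1(N)[NH:5][CH:2]=O`. C2-N5 forms, C7-C2 breaks, and C6-C7 forms, so a three-membered carbon ring closes. C6 ends up bearing an amino group and a formamide nitrogen.

B: How did the forecaster argue toward a barrier?

A: The forecaster reasoned that N5 would bring its lone pair to the carbonyl carbon and push the formyl group off C7. It reasoned that the electrons left on C7 would then go to C6. The forecaster thought the cost would come from several sides. Building a small ring should force C6 and C7 toward each other against the natural angle at the methylene carbon. Breaking a carbon-carbon sigma bond was thought to be expensive in itself. The forecaster argued that three bonds changing at once could be aligned only poorly in a small loop, and that delocalisation in the amidine and imine groups would make up for only some of that.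

B: And the geometry?

A: The forecaster expected the breaking bond to be stretched to a typical partly broken carbon-carbon distance. The new ring bond should be somewhat longer, because the forecaster thought that ring closure would trail the acyl shift. Making and breaking were expected to be about midway. The product was expected to be not much more stable than the reactant, so the forecaster concluded that the transition state would be central.

B: Then to the optimised saddle point. What does it look like?

A: The reacting atoms C2, N5, C6 and C7 form a ring of four atoms there. The vibrational analysis shows a single imaginary frequency of 544i cm-1.

B: Which bond carries that motion?

A: Of the stretching of the three forming and breaking bonds in the imaginary mode, C7-C2 makes up 61%. Beside it, of the stretching of the three forming and breaking bonds in the imaginary mode, C6-C7 makes up 35%.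

B: Take the breaking bond, then. Where does it begin?

A: The starting geometry has C7-C2 measuring 1.51 Å at the reactant end of the path. The saddle point has C7-C2 measuring 2.07 Å at the transition state. The forecast of 2.05 Å for C7-C2 was 0.02 Å too short, which counts as a hit.

B: And the ring bond?

A: In the calculation the same structure has C6-C7 measuring 1.97 Å. On that distance, the forecast of 2.15 Å for C6-C7 was 0.18 Å too long. The closed ring shows C6-C7 measuring 1.48 Å at the product end of the path.

B: What of the link from nitrogen to the formyl carbon?

A: The saddle point has C2-N5 measuring 1.47 Å at the transition state, and the formamide has C2-N5 measuring 1.37 Å at the product end of the path.

B: Lengths are one gauge. How far have the bonds come electronically?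

A: A definition: by bond order is meant the Wiberg bond order in the IAO basis, by charge the IAO charge, at B3LYP-D3(BJ)/def2-SVP. With that, the bond order of C6-C7 at the transition state, 0.36, is smaller than that of C2-N5, 0.91. The breaking bond shows a bond order of 0.35 for C7-C2 at the transition state.

B: As progress?

A: C2-N5 stands at 76% of its change in bond order, and C6-C7 stands at 38% of its change in bond order. For the breaking bond, C7-C2 stands at 64% of its change in bond order. On average the three forming and breaking bonds stand at 60% of their change in bond order.

B: So where does the saddle point lie on the way?

A: The blind forecast that the transition state would be central holds: the transition state is central.

B: Is there a sequence along the path?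

A: The path has a single stage. Within it, along the path C2-N5 changes before C7-C2, and along the path C6-C7 lags behind C2-N5.

B: Now the energies. On what footing?

A: The convention: unless something else is named, an energy here is an electronic energy at ωB97M-V/def2-TZVP on geometries from B3LYP-D3(BJ)/def2-SVP in the gas phase, and a barrier is counted from the minimum at the reactant end of the path. The ring product comes with a 23.0 kcal/mol reaction energy in electronic energy between the minima at the two ends of the path at ωB97M-V/def2-TZVP//B3LYP-D3(BJ)/def2-SVP in the gas phase. At this level the product lies higher in energy, relative to the reactant, than the forecaster expected.

B: How high is the climb?

A: The computed profile has a barrier in electronic energy above the minimum at the reactant end of the path at ωB97M-V/def2-TZVP//B3LYP-D3(BJ)/def2-SVP in the gas phase that comes to 72.9 kcal/mol. As to that height, the blind forecast of 48.0 kcal/mol for the barrier in electronic energy above the minimum at the reactant end of the path at ωB97M-V/def2-TZVP//B3LYP-D3(BJ)/def2-SVP in the gas phase was 24.9 kcal/mol too low.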